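`C[Se@:9](=[O:2])[C:3](C)(c1ccc([N+](=O)[O-])cc1)[CH3:5]>>C[Se:9][OH:2].C[C:3](c1ccc([N+](=O)[O-])cc1)=[CH2:5]`

`C[Se@@:9](=[O:2])[C:3](C)(C=O)[CH3:5]>>C[Se:9][OH:2].C[C:3](C=O)=[CH2:5]`

The pair shown is made of two reactions of a single class: each time, from left to right as drawn, a selenoxide syn elimination.

One group separates the two drawings: the 4-nitrophenyl member has a 4-nitrophenyl ring on C3, and the formyl member has a formyl group in that place. The left-hand side of each reaction is one molecule, a selenoxide. Its Se9 carries a methyl group, the oxygen O2 and the carbon C3. Besides Se9 and the changed group, C3 carries a methyl group and the carbon C5, and C5 bears H5.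

The right-hand side of each reaction is two molecules. One is an alkene, built on C3 and its methylene end C5. The other contains Se9, with its methyl group, bonded to O2, and O2 bears the former H5. This selenium product is drawn alike in both members.

The right-hand side has the H5-O2 bond, which is absent on the left. H5-C5 and C3-Se9 are gone. C5-C3 rises to a double bond, and Se9-O2 drops to a single bond.

The changed group sits directly on C3, an atom whose bonds change, on both sides of the reaction. On the left, C3 is bonded to Se9; on the right, the group stands on the alkene carbon C3. In the 4-nitrophenyl member, the nitro group lies further off, on the ring position opposite the carbon bonded to C3.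

Reactants and products keep the structures optimised at B3LYP-D3(BJ)/def2-SVP, at whichever level their energy is computed; lower means more negative or less positive, and a lower member is named only where the two differ by more than 1.0 kcal/mol; right-hand side less left-hand side, taken between the separate, relaxed molecules of the two sides: that is either member's reaction energy; gas phase and electronic energy are common to the four reaction energies.

At B3LYP-D3(BJ)/def2-SVP the reaction energy of the 4-nitrophenyl member is 2.4 kcal/mol and that of the formyl member 0.2 kcal/mol: a difference of 2.2 kcal/mol, and the formyl member lies lower.

At B3LYP-D3(BJ)/def2-TZVP, 2.2 kcal/mol is computed as the reaction energy of the 4-nitrophenyl member, -0.4 kcal/mol as that of the formyl member; the two differ by 2.6 kcal/mol, with the formyl member the lower.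

Run the formyl member's reaction forwards and the 4-nitrophenyl member's backwards, on paper: the energy of that exchange is the formyl member's reaction energy less the 4-nitrophenyl member's.

The 4-nitrophenyl member's reaction energy shifts by -0.2 kcal/mol between B3LYP-D3(BJ)/def2-SVP and B3LYP-D3(BJ)/def2-TZVP; the formyl member's shifts by -0.6 kcal/mol; the difference reads -2.2 kcal/mol at B3LYP-D3(BJ)/def2-SVP and -2.6 kcal/mol at B3LYP-D3(BJ)/def2-TZVP and so changes by 0.4 kcal/mol.

For 76 counted pairs from 80 reactions of the class, the median shift of a reaction energy is 0.5 kcal/mol in size, the median change of a difference 0.3 kcal/mol; eight in ten differences change by 1.1 kcal/mol or less; of 55 pairs with a lower member at B3LYP-D3(BJ)/def2-SVP, that member is still the lower at B3LYP-D3(BJ)/def2-TZVP in 48, the other one in none, and the call is too close in 7; this pair is one of the pairs counted for the class.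

In the case of one more pair from this class, the difference at B3LYP-D3(BJ)/def2-SVP is kept as the estimate at B3LYP-D3(BJ)/def2-TZVP, with 1.1 kcal/mol either way covering eight cases out of ten; the ranking is kept in 48 of 55 ranked pairs; a difference changes by 0.3 kcal/mol in the median, a reaction energy on its own shifts by 0.5 kcal/mol: more, though not twice as much; the 1.1 kcal/mol reflects how the differences scatter, not how accurate either level is.

In this pair the difference changes by 0.4 kcal/mol, within the rule's 1.1 kcal/mol; the formyl member stays the lower member, at B3LYP-D3(BJ)/def2-SVP and at B3LYP-D3(BJ)/def2-TZVP.

How often such an estimate holds was counted on some computed cases of the class; for further cases it may hold less often.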